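Trust only the drawing for now, and read it closely: `O=[C:1]=[C:4](F)F.CC[C:5]#[C:2]C[Si](C)(C)C>>CC[C:5]1=[C:2](C[Si](C)(C)C)[C:1](=O)[C:4]1(F)F`. In the ketene `O=[C:1]=[C:4](F)F`, C1 carries the oxygen and C4 carries two fluorine atoms, and a double bond joins C1 to C4. In the alkyne `CC[C:5]#[C:2]C[Si](C)(C)C`, a triple bond joins C5 to C2. C5 carries an ethyl group. C2 carries a methylene group, and that methylene holds the trimethylsilyl group. Neither end of the triple bond bears a hydrogen. The two ends of each reacting bond differ, C1 from C4 and C5 from C2. The drawn pairing is C1 with C2 and C4 with C5: C1-C2 forms and C4-C5 forms. The product `CC[C:5]1=[C:2](C[Si](C)(C)C)[C:1](=O)[C:4]1(F)F` keeps the oxygen on C1 and both fluorines on C4. C4-C1 drops to a single bond, and between C2 and C5 the drawing shows a double bond. The product as drawn holds a four-membered ring.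

As drawn, from left to right, this step is a [2+2] cycloaddition of a ketene with an alkyne to a cyclobutenone.

A drawing shows two ends; the path between them has to come from the calculation. What follows is electronic energy at B3LYP-D3(BJ)/def2-SVP in the gas phase, with each barrier counted from the complex of the two partners, wherever nothing else is named. Bond orders are Wiberg bond orders in the IAO basis.

Where on the path does the transition state lie? 18% of the stretch of the path in which the bonds change lies before the transition state. What stands between C1 and C2 at that point, and between C4 and C5? 18% into the stretch of the path in which the bonds change, the electronic energy at B3LYP-D3(BJ)/def2-SVP in the gas phase stands at 4.2 kcal/mol above the complex of the two partners; C4-C5 is 2.73 Å long (bond order 0.07), C1-C2 is 1.92 Å long (0.37).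

How high is the barrier, then? The climb comes to a 4.2 kcal/mol barrier in electronic energy above the complex of the two partners at B3LYP-D3(BJ)/def2-SVP in the gas phase. Beside it stands a 6.2 kcal/mol barrier in electronic energy above the complex of the two partners at ωB97M-V/def2-TZVP//B3LYP-D3(BJ)/def2-SVP in the gas phase.

At the transition state itself, which of the two new bonds has come further? C1-C2 is further along than C4-C5 at the transition state. And how far have the two come on average? The two forming bonds have made 21% of their change in bond order at the transition state, on average: by that measure (under 40% early, over 60% late) it is early; where it lies on the way, in per cent of the stretch, is another measure.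

Which bond goes first over the whole path, C1-C2 or C4-C5? Along the path C1-C2 changes before C4-C5. Along the path the bonds change in one stage. A sceptic asks for a place on the path for each bond. Where does C1-C2 reach the midpoint of its change? C1-C2 reaches half of its change at 23% of the stretch of the path in which the bonds change. And C4-C5? C4-C5 reaches half of its change at 69% of that stretch.

How long are C4-C5 and C1-C2 at the close of that stretch? 100% into the stretch of the path in which the bonds change, the electronic energy at B3LYP-D3(BJ)/def2-SVP in the gas phase stands at 33.3 kcal/mol below the complex of the two partners; C4-C5 is 1.63 Å long (bond order 0.90), C1-C2 is 1.48 Å long (0.98). At 100% of that stretch the path is not yet at its end: the energy there lies 36.1 kcal/mol above the minimum at the product end of the path. The step comes out at a -69.4 kcal/mol reaction energy in electronic energy between the minima at the two ends of the path at B3LYP-D3(BJ)/def2-SVP in the gas phase.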